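Look at the drawing with me, and start from the atoms that carry labels: `COc1cccc([C:3](=[O:7])[CH2:6][C:1](=[O:5])[O-:4])c1>>COc1cccc([C:3]([O-:7])=[CH2:6])c1.[C:1](=[O:5])=[O:4]`. C1 is a carboxylate carbon, with O5 and the charged O4 on it. C6 is a methylene group, and it links C1 to C3. C3 is a ketone carbon with O7 on it, and its other neighbour is a benzene ring that carries a methoxy group. What happens here? Read the right side of the drawing: C1-C6 breaks, and O4-C1 rises to a double bond. On the other fragment, C3-O7 drops to a single bond, C6-C3 rises to a double bond, and the charge now stands on O7. The step drawn here, read from left to right, is a loss of carbon dioxide from a beta-keto carboxylate.

What is open? How high is the saddle point on the way there? Which kind of energy do you quote, and where do you start the count? We need a convention: energies are given in electronic energy at ωB97M-V/def2-TZVP//B3LYP-D3(BJ)/ma-def2-SVP (with p functions on hydrogen) in a conductor-like polarizable continuum model of water and a barrier is counted from the reactant at its lowest located minimum, unless something else is named; the geometries were optimised in that medium too. The saddle point of this step has a barrier of 23.9 kcal/mol above the reactant at its lowest located minimum, in electronic energy at ωB97M-V/def2-TZVP//B3LYP-D3(BJ)/ma-def2-SVP (with p functions on hydrogen) in a conductor-like polarizable continuum model of water. Every number below belongs to that same saddle point; watch what each one is counted in.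

Now walk through the kinds of energy. Bring in zero-point energy, and you read a barrier of 21.4 kcal/mol above the reactant at its lowest located minimum, in electronic energy with zero-point energy at ωB97M-V/def2-TZVP//B3LYP-D3(BJ)/ma-def2-SVP (with p functions on hydrogen) in a conductor-like polarizable continuum model of water. What about enthalpy? Here the step has a barrier of 21.8 kcal/mol above the reactant at its lowest located minimum, in enthalpy at ωB97M-V/def2-TZVP//B3LYP-D3(BJ)/ma-def2-SVP (with p functions on hydrogen) in a conductor-like polarizable continuum model of water. And free energy, with every mode harmonic? You find a barrier of 20.6 kcal/mol above the reactant at its lowest located minimum, in free energy (harmonic, 1 atm) at ωB97M-V/def2-TZVP//B3LYP-D3(BJ)/ma-def2-SVP (with p functions on hydrogen) in a conductor-like polarizable continuum model of water. Seen as a shift, at B3LYP-D3(BJ)/ma-def2-SVP (with p functions on hydrogen) in a conductor-like polarizable continuum model of water, free energy (harmonic, 1 atm) in place of electronic energy lowers the barrier, counted from the reactant at its lowest located minimum, by 3.3 kcal/mol. Treat the low modes after Grimme, and the step shows a barrier of 20.9 kcal/mol above the reactant at its lowest located minimum, in free energy (low modes after Grimme, 1 atm) at ωB97M-V/def2-TZVP//B3LYP-D3(BJ)/ma-def2-SVP (with p functions on hydrogen) in a conductor-like polarizable continuum model of water.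

One term remains. The standard state says at which reference concentration, or for a gas at which pressure, each dissolved species is taken when its free energy is quoted. Take the harmonic free energy in the other standard state, and the step has a barrier of 20.6 kcal/mol above the reactant at its lowest located minimum, in free energy (harmonic, 1 M) at ωB97M-V/def2-TZVP//B3LYP-D3(BJ)/ma-def2-SVP (with p functions on hydrogen) in a conductor-like polarizable continuum model of water. With the low modes after Grimme in that same state, you read a barrier of 20.9 kcal/mol above the reactant at its lowest located minimum, in free energy (low modes after Grimme, 1 M) at ωB97M-V/def2-TZVP//B3LYP-D3(BJ)/ma-def2-SVP (with p functions on hydrogen) in a conductor-like polarizable continuum model of water.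

From where do you count? The reactant at its lowest located minimum has been our zero so far. The minimum at the reactant end of the path is a starting point of its own, and from it the calculation has a barrier of 23.9 kcal/mol above the minimum at the reactant end of the path, in electronic energy at ωB97M-V/def2-TZVP//B3LYP-D3(BJ)/ma-def2-SVP (with p functions on hydrogen) in a conductor-like polarizable continuum model of water.

And where does the step lead? The step has a 20.6 kcal/mol reaction energy between the minima at the two ends of the path, in electronic energy at ωB97M-V/def2-TZVP//B3LYP-D3(BJ)/ma-def2-SVP (with p functions on hydrogen) in a conductor-like polarizable continuum model of water. The path has a 23.2 kcal/mol reaction energy between the minima at the two ends of the path, in electronic energy at B3LYP-D3(BJ)/ma-def2-SVP (with p functions on hydrogen) in a conductor-like polarizable continuum model of water.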